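Two bonds have to be made in `COc1ccc(-[c:4]2[n:5][n:1][cH:10][n:6][n:3]2)cc1.[CH:8]#[CH:11]>>COc1ccc([C@:4]23[N:5]=[N:1][C@H:10]([N:6]=[N:3]2)[CH:11]=[CH:8]3)cc1`: C4-C8 and C10-C11. As drawn, from left to right, this step is a Diels-Alder reaction of an azine with an alkyne. Partner A is `COc1ccc(-[c:4]2[n:5][n:1][cH:10][n:6][n:3]2)cc1`, which bears N1, N3, C4, N5, N6 and C10, and partner B is `[CH:8]#[CH:11]`, which bears C8 and C11. None of the ring bonds is lost, yet the drawing changes the order of each one. C4-N3, C4-N5, N6-C10 and N1-C10 each drop to a single bond, while N3-N6 and N5-N1 each rise to a double bond. C8-C11 drops to a double bond. C4 carries the methoxyphenyl group and C10 carries a hydrogen, and C8 and C11 each carry a hydrogen. With an aryl group on one reacting ring carbon and a hydrogen on the other, how long are the new bonds at the transition state, how far has each come, and where does that point lie between reactant and product?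

Bond orders are Wiberg bond orders in the IAO basis and charges are IAO charges, at B3LYP-D3(BJ)/def2-SVP. The optimised saddle point, with a single imaginary frequency of 532i cm-1, has 2.23 Å for C4-C8 and 2.07 Å for C10-C11 at the transition state. The forming bonds stand as C4-C8 with a bond order of 0.30 and C10-C11 with a bond order of 0.38. For the bonds of the ring and the alkyne unit, the same structure has N3-N6 with a bond order of 1.61, C4-N3 with a bond order of 1.22 and C8-C11 with a bond order of 2.53. In terms of progress, C4-C8 has covered 29% of the way to its product bond order, while C10-C11 has covered 36% of the way to its product bond order. On this scale, the two forming bonds have made 33% of their change in bond order on average, and the transition state is early. Does the path pause anywhere on its way to the product? The path runs in one stage, with a synchronicity of 0.88 at the transition state.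

Energies come next, and here the level is ωB97M-V/def2-TZVP//B3LYP-D3(BJ)/def2-SVP in the gas phase, energies are told in electronic energy and a barrier is measured from the separated molecules, save where something else is named. Which partner gives electrons to which? The frontier orbitals offer two pairings, and the gap from the HOMO of partner A to the LUMO of partner B at B3LYP-D3(BJ)/def2-SVP, 7.2 eV, is larger than the gap from the HOMO of partner B to the LUMO of partner A at B3LYP-D3(BJ)/def2-SVP, 5.2 eV. At the saddle point, partner B has given up 0.08 e of charge at the transition state, and partner A has taken up 0.08 e of charge at the transition state. What does it cost to bend each partner into shape? The electronic distortion energy of partner A at B3LYP-D3(BJ)/def2-SVP in the gas phase, 18.7 kcal/mol, is larger than that of partner B, 9.4 kcal/mol. Against this cost stands an electronic interaction energy of -12.9 kcal/mol between the two distorted partners at the transition state at B3LYP-D3(BJ)/def2-SVP in the gas phase. How high is the climb from the separated molecules? The calculation gives a barrier of 17.9 kcal/mol above the separated molecules, in electronic energy at ωB97M-V/def2-TZVP//B3LYP-D3(BJ)/def2-SVP in the gas phase. And where does the step end? The bicyclic product closes the path with a reaction energy that comes to -36.9 kcal/mol between the separate, relaxed molecules of the two sides, in electronic energy at ωB97M-V/def2-TZVP//B3LYP-D3(BJ)/def2-SVP in the gas phase.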